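`O[C:2](O)=[O:4].O=[C:9](O)[OH:1]`

Four atoms make up the ring at the saddle point of this step: C2, O4, C9 and O1. Two copies of one molecule, `O=C(O)O`, come in, and the labels tell them apart. In `O[C:2](O)=[O:4]`, C2 is double-bonded to O4. In `O=[C:9](O)[OH:1]`, C9 is single-bonded to O1, and O1 bears a hydrogen. The drawn product is `O=[C:9](O)[O:4][C:2](O)(O)[OH:1]`, where O4 bridges C2 and C9 and O1 still bears its hydrogen. Reading across the arrow, C2-O1 forms, C9-O4 forms, C9-O1 breaks, and C2-O4 drops to a single bond. C2 carries three oxygens in the reactant and four in the product; C9 carries three on both sides, with O4 in the place of O1.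

As someone who plans reactions, I have two questions. How high does this saddle point lie above the two separated molecules? And how far does that number differ from one level of theory to the next?

The saddle point and the minima on both sides were optimised at B3LYP-D3(BJ)/def2-SVP, and every other level here is a single point on those geometries. What follows is electronic energy at B3LYP-D3(BJ)/def2-SVP in the gas phase wherever nothing else is named, with each barrier counted from the separated molecules. For the step itself, the calculation gives a 54.7 kcal/mol barrier in electronic energy above the separated molecules at B3LYP-D3(BJ)/def2-SVP in the gas phase.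

Now the other levels, one name at a time. The nearest name on the list is B3LYP/def2-SVP, which gives a 58.5 kcal/mol barrier in electronic energy above the separated molecules at B3LYP/def2-SVP//B3LYP-D3(BJ)/def2-SVP in the gas phase. Going from B3LYP-D3(BJ)/def2-SVP to B3LYP/def2-SVP//B3LYP-D3(BJ)/def2-SVP, in electronic energy in the gas phase, raises the barrier, counted from the separated molecules, by 3.8 kcal/mol.

Two levels remain, and each changes both functional and basis set at once. Take M06-2X/def2-TZVP next, with its single point at a 58.5 kcal/mol barrier in electronic energy above the separated molecules at M06-2X/def2-TZVP//B3LYP-D3(BJ)/def2-SVP in the gas phase. Going from B3LYP-D3(BJ)/def2-SVP to M06-2X/def2-TZVP//B3LYP-D3(BJ)/def2-SVP, in electronic energy in the gas phase, raises the barrier, counted from the separated molecules, by 3.8 kcal/mol.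

The last name is ωB97M-V/def2-TZVP, and its single point comes to a 57.1 kcal/mol barrier in electronic energy above the separated molecules at ωB97M-V/def2-TZVP//B3LYP-D3(BJ)/def2-SVP in the gas phase. Going from B3LYP-D3(BJ)/def2-SVP to ωB97M-V/def2-TZVP//B3LYP-D3(BJ)/def2-SVP, in electronic energy in the gas phase, raises the barrier, counted from the separated molecules, by 2.4 kcal/mol.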